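Take the drawn step `Cc1ccc([C:3](/[CH:1]=[C:6](/C)[O:5][C:4](C)=O)=[O:9])cc1>>Cc1ccc(/[C:3](=[CH:1]/[C:6](C)=[O:5])[O:9][C:4](C)=O)cc1`. On the left, C4 is the carbonyl carbon of an acetyl group, and it is bonded to O5. O5 stands on C6, which also carries a methyl group and is double-bonded to C1. C1 carries one hydrogen and is joined to C3. C3 is a ketone carbon: O9 is its carbonyl oxygen, and a para-tolyl ring is its other substituent.

What changes between the two sides? O9-C4 forms and O5-C4 breaks. On the right, the acetyl group is bonded to O9, the oxygen at the ring end of the chain. The drawing changes along the chain as well: C3-C1 rises to a double bond, C1-C6 drops to a single bond, C6-O5 rises to a double bond and O9-C3 drops to a single bond. The ketone now stands at the methyl end. The step drawn here, read from left to right, is a 1,5-shift of an acyl group between the two oxygens of an enol ester of a 1,3-dicarbonyl compound.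

The saddle point and the minima on both sides were optimised at B3LYP-D3(BJ)/def2-SVP, and every other level is a single point on those structures. Two questions are open. How high is the barrier to carrying the acetyl group across? And how far does that number differ from one level to another? For this step, unless something else is named, an energy here is an electronic energy at B3LYP-D3(BJ)/def2-SVP in the gas phase, and a barrier is counted from the reactant at its lowest located minimum.

The differences come first, one level at a time. What does B3LYP/def2-SVP do to the barrier of this saddle point? Set against B3LYP-D3(BJ)/def2-SVP, B3LYP/def2-SVP//B3LYP-D3(BJ)/def2-SVP moves the barrier, counted from the reactant at its lowest located minimum, by 0.1 kcal/mol, which counts as about the same, both in electronic energy in the gas phase.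

ωB97X-D/def2-SVP shares its basis set with the level of the geometry. What does it do to the barrier? Set against B3LYP-D3(BJ)/def2-SVP, ωB97X-D/def2-SVP//B3LYP-D3(BJ)/def2-SVP raises the barrier, counted from the reactant at its lowest located minimum, by 2.6 kcal/mol, both in electronic energy in the gas phase.

M06-2X/6-311+G(d,p) has a basis set of its own. What does this level do to the barrier? Set against B3LYP-D3(BJ)/def2-SVP, M06-2X/6-311+G(d,p)//B3LYP-D3(BJ)/def2-SVP raises the barrier, counted from the reactant at its lowest located minimum, by 3.5 kcal/mol, both in electronic energy in the gas phase.

Now the barriers themselves, in the same order. The acetyl group on its way across meets a barrier in electronic energy above the reactant at its lowest located minimum at B3LYP-D3(BJ)/def2-SVP in the gas phase that comes to 11.8 kcal/mol. Next comes a barrier in electronic energy above the reactant at its lowest located minimum at B3LYP/def2-SVP//B3LYP-D3(BJ)/def2-SVP in the gas phase that comes to 11.9 kcal/mol. The third entry is a barrier in electronic energy above the reactant at its lowest located minimum at ωB97X-D/def2-SVP//B3LYP-D3(BJ)/def2-SVP in the gas phase that comes to 14.5 kcal/mol. The row closes with a barrier in electronic energy above the reactant at its lowest located minimum at M06-2X/6-311+G(d,p)//B3LYP-D3(BJ)/def2-SVP in the gas phase that comes to 15.3 kcal/mol.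

The two sides remain to be set side by side. Each holds one ketone and one acetylated enol oxygen, and they differ in which end of the chain carries which. What energy lies between them? The calculation arrives at a reaction energy of 0.2 kcal/mol in electronic energy between the separate, relaxed molecules of the two sides at B3LYP-D3(BJ)/def2-SVP in the gas phase. Next comes a reaction energy of 0.7 kcal/mol in electronic energy between the separate, relaxed molecules of the two sides at B3LYP/def2-SVP//B3LYP-D3(BJ)/def2-SVP in the gas phase. The third entry is a reaction energy of 0.7 kcal/mol in electronic energy between the separate, relaxed molecules of the two sides at ωB97X-D/def2-SVP//B3LYP-D3(BJ)/def2-SVP in the gas phase. The last entry is a reaction energy of 0.2 kcal/mol in electronic energy between the separate, relaxed molecules of the two sides at M06-2X/6-311+G(d,p)//B3LYP-D3(BJ)/def2-SVP in the gas phase.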